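On the board you have two drawings: `N[C@H:9]1C[C-:11](O)[O+:10]=[N:3]1>>N[C:9]1=[N:3][O:10][CH:11](O)C1` is the first reaction, and `C/[N:8]=[C:13](\C)[N:4](O)[C:5](C)=O>>C[N:8]([C:5](C)=O)/[C:13](C)=[N:4]/O` is the second reaction. They share no molecule, and you will take them in turn.

Start with what goes into the first reaction, `N[C@H:9]1C[C-:11](O)[O+:10]=[N:3]1`. It is one molecule, a ring of five atoms. Walk round it with me: C9, then an unlabelled methylene carbon, then C11, then O10, then N3, and back to C9. C9 carries an amino group and the hydrogen H9. C11 carries a hydroxyl group and is drawn with a formal negative charge. Its neighbour O10 is drawn with a formal positive charge and a double bond to N3. The ring holds two opposite formal charges on adjacent atoms, and the molecule as a whole is neutral. What changes? H9 leaves C9 and ends on C11, with the methylene carbon between the two. C9-H9 breaks, and C11-H9 forms. C9-N3 rises to a double bond, while the double bond that was drawn from O10 to N3 is drawn single in the product. The product is `N[C:9]1=[N:3][O:10][CH:11](O)C1`. The ring still has five atoms in the same sequence, the amino group still stands on C9 and the hydroxyl group on C11, yet both formal charges are gone and C11 now bears a hydrogen that it lacked at the start. Between these two drawings lies one saddle point, with H9 on its way from C9 to C11.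

Each barrier is counted from the minimum at the reactant end of the path; all stand at ωB97M-V/def2-TZVP on geometries from B3LYP-D3(BJ)/def2-SVP in the gas phase. Temperature 298.15 K; zero-point and thermal terms from a frequency calculation at B3LYP-D3(BJ)/def2-SVP. From electronic energy to free energy, the first reaction's barrier in kcal/mol reads 19.5 (electronic energy), 17.3 (zero-point energy added), 16.9 (enthalpy), 18.0 (free energy, harmonic, 1 atm), 17.8 (free energy, low modes after Grimme, 1 M).

Now the second reaction, which starts from `C/[N:8]=[C:13](\C)[N:4](O)[C:5](C)=O`. The molecule is an open chain, drawn free of rings and of formal charges. C13 carries a methyl group, a double bond to N8 and a single bond to N4. N8 carries a methyl group of its own. N4 carries a hydroxyl group and the acetyl group, whose carbonyl carbon is C5; C5 in turn holds a methyl group and the carbonyl oxygen. Which group moves? The acetyl group does, from one nitrogen to the other. N4-C5 breaks, and C5-N8 forms. N4-C13 rises to a double bond, and C13-N8 drops to a single bond. The atoms C5, N8, C13 and N4 are the reacting atoms, and at the saddle point they form a ring of four atoms. The outcome is `C[N:8]([C:5](C)=O)/[C:13](C)=[N:4]/O`. N8 now bears the methyl group and the acetyl group, and N4, double-bonded to C13, keeps its hydroxyl group. All three methyl groups, the hydroxyl group and the carbonyl oxygen stay on the atoms that held them, and every hydrogen keeps its place.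

From electronic energy to free energy, the second reaction's barrier in kcal/mol reads 22.2 (electronic energy), 21.3 (zero-point energy added), 21.1 (enthalpy), 21.8 (free energy, harmonic, 1 atm), 21.6 (free energy, low modes after Grimme, 1 M). Moving the standard state from 1 atm to 1 M leaves both free-energy barriers as they are: in each reaction one species goes in and one saddle point comes out. Apart from the standard state, the last step moves the first reaction's barrier by -0.2 and the second's by -0.2 kcal/mol: the low modes' treatment after Grimme.

Put the two drawings next to each other, and in the first reaction a hydrogen is among the atoms whose bonds form or break, in the second reaction none is; both start from one molecule and end as one. You can read other contrasts off the board. The first reaction takes place inside a ring of five atoms that is there at the start and at the end; the second reaction starts from a chain and ends as a chain. The first reaction begins with two formal charges that are absent from its product; the second reaction shows a drawing free of formal charges on either side. What migrates is a single hydrogen atom in the first reaction and a whole acetyl group in the second reaction. The migrating hydrogen goes from carbon to carbon, the acetyl group from nitrogen to nitrogen. There are likenesses too: in each reaction one bond breaks and one forms, a double bond to nitrogen appears where a single bond was drawn, and each molecule carries a hydroxyl group that stays where it is.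

For the hydrogen shift and the acetyl shift side by side, in electronic energy the second reaction's barrier is the higher by 2.7 kcal/mol, in free energy (low modes after Grimme, 1 M) by 3.8 kcal/mol: the gap has grown by 1.1 kcal/mol. The move of H9 from C9 to C11 belongs to a family of computed reactions: among the 830 reactions from one molecule, where a hydrogen goes from carbon to carbon, the zero-point step has a median of -3.7 and its first and last tenth at -5.2 and -2.7 kcal/mol: the first reaction's, -2.2 kcal/mol, lies above the last. An acetyl group passing over a ring of four reacting atoms has a family too: among the 2,894 reactions from one molecule with no hydrogen among the atoms whose bonds form or break, whose changing bonds close a ring of four, the zero-point step has a median of -1.9 and its first and last tenth at -3.3 and -0.8 kcal/mol: the second reaction's, -0.9 kcal/mol, lies between these two tenths. Within our own pair of hydrogen shift and acetyl shift, adding zero-point energy moves the first reaction's barrier by -2.2 and the second reaction's by -0.9 kcal/mol: the first reaction's step is the lower by 1.3 kcal/mol. Count the bonds to hydrogen off the drawings, six in the ring compound and ten in the chain, and you find that the first reaction has six modes above 2,500 cm-1 in the reactant and five at the saddle point; the second has ten and ten; in both the first count equals the number of bonds to hydrogen atoms. C9-H9 is the bond to hydrogen that breaks here, and the modes above 2,500 cm-1 move the first reaction's barrier by -3.9 and the second's by +0.1 kcal/mol: the first reaction's part is the lower by 4.0 kcal/mol; all other modes together move the first's by +1.7 and the second's by -1.0 kcal/mol. As in 79 of 100 pairs of this kind, the reaction with a hydrogen among the atoms whose bonds form or break has the lower zero-point step. In the first reaction the bond to hydrogen that is being broken has lost its stiff stretch at the saddle point: that motion has become the way over the barrier; half a quantum of a stretch near 3,000 cm-1, some 4 kcal/mol, is no longer there to be paid.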